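When the only thing that changes is the group on sulfur, how high is the barrier to closing this ring, and which other quantity moves along with it?

Start with the drawing, and take the methyl member as the template: `[CH:2]#[N+:1][NH-:7].CS(=O)(=O)[C:9]#[N:5]>>CS(=O)(=O)[c:9]1[nH:7][n:1][cH:2][n:5]1`. One reactant is `[CH:2]#[N+:1][NH-:7]`, a chain of three heavy atoms. C2 carries one hydrogen and is triple-bonded to N1, and N1 is joined to N7, which also holds one hydrogen. The formal charges are plus on N1 and minus on N7. The other reactant is `CS(=O)(=O)[C:9]#[N:5]`, a cyano group whose carbon, C9, is bound to sulfur, and whose nitrogen, N5, is the free end. That sulfur also carries two oxygens and the methyl group. The product is `CS(=O)(=O)[c:9]1[n:5][cH:2][n:1][nH:7]1`. Walking round its ring gives C9, N7, N1, C2 and N5, five atoms in all, and sulfur hangs on C9 outside the ring.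

Now the bookkeeping. Two bonds form, C2-N5 and N7-C9, and each ties one end of the chain to one end of the cyano group. Three of the five ring connections are already present in the reactants. C2-N1 and N5-C9 are drawn triple on the left and stand as ring bonds on the right. N7 keeps its hydrogen and C2 keeps its own, so no hydrogen moves anywhere. The sulfur, its two oxygens and the varied group all come through as drawn.

What differs? The chain molecule is identical in all four members, and the atom labels carry over unchanged. Only the group on sulfur varies. Besides the methyl partner there are `CCS(=O)(=O)[C:9]#[N:5]` for the ethyl member, `[N:5]#[C:9]S(=O)(=O)c1ccc(Cl)cc1` for the 4-chlorophenyl member and `COc1ccc(S(=O)(=O)[C:9]#[N:5])cc1` for the 4-methoxyphenyl member. In every case the varied group is bonded to sulfur and sulfur is bonded to C9, so the group touches no atom of the new ring directly. Sulfur always stands in between.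

The members fall into two pairs as drawn. The methyl and ethyl members put a saturated carbon on sulfur, and ethyl simply carries one extra carbon beyond it. The 4-chlorophenyl and 4-methoxyphenyl members put a carbon of a benzene ring on sulfur, with chlorine or the methoxy group at the ring position across from sulfur. So there are two questions to keep apart. How close do the two members of a pair stand? And how far apart do the pairs stand? The drawings give bonds and positions and stop there, and heights need the calculation.

Now the heights. Barriers are counted from the separated molecules; unless something else is named they are given in electronic energy, in the gas phase, at ωB97M-V/def2-TZVP//B3LYP-D3(BJ)/def2-SVP. Take one member from each pair: the barrier in electronic energy above the separated molecules at ωB97M-V/def2-TZVP//B3LYP-D3(BJ)/def2-SVP in the gas phase for the methyl member, 1.2 kcal/mol, is lower than that for the 4-chlorophenyl member, 2.4 kcal/mol. The other member with a saturated carbon on sulfur, ethyl, comes out with a barrier of 1.5 kcal/mol in electronic energy above the separated molecules at ωB97M-V/def2-TZVP//B3LYP-D3(BJ)/def2-SVP in the gas phase for the ethyl member. Then the remaining partner: the highest barrier in electronic energy above the separated molecules at ωB97M-V/def2-TZVP//B3LYP-D3(BJ)/def2-SVP in the gas phase in the series is 3.5 kcal/mol, for the 4-methoxyphenyl member. Across the four, the calculation spans a range of 2.3 kcal/mol between the lowest and the highest value of the barrier in electronic energy above the separated molecules at ωB97M-V/def2-TZVP//B3LYP-D3(BJ)/def2-SVP in the gas phase in the series.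

What else changes from member to member? One quantity at a time, beginning with the energy of the whole step, from reactants to ring. For the methyl case the calculation has a reaction energy of -93.9 kcal/mol in electronic energy between the separate, relaxed molecules of the two sides at ωB97M-V/def2-TZVP//B3LYP-D3(BJ)/def2-SVP in the gas phase for the methyl member. The ethyl partner comes with a reaction energy of -93.7 kcal/mol in electronic energy between the separate, relaxed molecules of the two sides at ωB97M-V/def2-TZVP//B3LYP-D3(BJ)/def2-SVP in the gas phase for the ethyl member. Moving to a benzene ring on sulfur, there is a reaction energy of -93.5 kcal/mol in electronic energy between the separate, relaxed molecules of the two sides at ωB97M-V/def2-TZVP//B3LYP-D3(BJ)/def2-SVP in the gas phase for the 4-chlorophenyl member. The remaining partner stands at a reaction energy of -92.7 kcal/mol in electronic energy between the separate, relaxed molecules of the two sides at ωB97M-V/def2-TZVP//B3LYP-D3(BJ)/def2-SVP in the gas phase for the 4-methoxyphenyl member.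

Next, the geometry of the saddle point, and only one distance of it. How far apart are N7 and C9 there? The optimised structures of the pair with a saturated carbon on sulfur have an N7-C9 distance of 2.06 Å at the transition state of the methyl member and an N7-C9 distance of 2.06 Å at the transition state of the ethyl member. The pair with a benzene ring has an N7-C9 distance of 2.08 Å at the transition state of the 4-chlorophenyl member and an N7-C9 distance of 2.08 Å at the transition state of the 4-methoxyphenyl member.

One convention before going on: by bond order is meant the Wiberg bond order in the IAO basis, at B3LYP-D3(BJ)/def2-SVP. How much of the bonding change has happened at the saddle point? For the position on the path, the transition state is early in all four members. Going through the pairs, the two forming bonds have made 17% of their change in bond order on average at the transition state of the methyl member, and the two forming bonds have made 17% of their change in bond order on average at the transition state of the ethyl member. On the benzene side, the two forming bonds have made 19% of their change in bond order on average at the transition state of the 4-chlorophenyl member, and the two forming bonds have made 19% of their change in bond order on average at the transition state of the 4-methoxyphenyl member. Split by bond for one member of each pair, C2-N5 has made 13% of its change in bond order at the transition state of the methyl member, and N7-C9 has made 21% of its change in bond order. In the partner with the methoxy group, C2-N5 has made 15% of its change in bond order at the transition state of the 4-methoxyphenyl member, and N7-C9 has made 23% of its change in bond order.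

One quantity remains: how evenly do the two new bonds change in each member? The pair with a saturated carbon on sulfur has a synchronicity of 0.76 at the transition state of the methyl member and a synchronicity of 0.76 at the transition state of the ethyl member. The pair with a benzene ring has a synchronicity of 0.77 at the transition state of the 4-chlorophenyl member and a synchronicity of 0.78 at the transition state of the 4-methoxyphenyl member.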